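`C[C:9](C)(C)[C:2](=O)[O:5][CH:8]=O`

Take the ring of four atoms in which the bonds change at the saddle point: C9, C2, O5 and C8. The reaction as drawn is `C[C:9](C)(C)[C:2](=O)[O:5][CH:8]=O>>C[C:9](C)(C)[CH:8]=O.O=[C:2]=[O:5]`. In this step, as in every member of its class, a carbon-carbon bond forms, a carbon-carbon bond breaks, a carbon-oxygen bond breaks and a carbon-oxygen single bond becomes a double bond; the members are steps that start from one molecule, all from two public data sets and recomputed here. Membership goes by the changing bonds and by which of them share an atom, not by what else the molecule bears; the largest member has 10 non-hydrogen atoms.

So what do you have on the left? It is one molecule, a mixed anhydride. Which atom bears what? C9 is the central carbon of a tert-butyl group: it carries three methyl groups and is bonded to C2. C2 is a carbonyl carbon, with a doubly bonded oxygen and a single bond to O5. O5 is bonded to both C2 and C8. C8 is a formyl carbon, bearing one hydrogen and a doubly bonded oxygen.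

Which bonds change? C9-C2 breaks, and C8-O5 breaks. C9-C8 forms, and C2-O5 rises to a double bond. What do you have on the right? There are two molecules. One is an aldehyde, in which the new C9-C8 bond gives C8 the tert-butyl group beside its hydrogen and its oxygen. The other is carbon dioxide, in which C2 now bears two doubly bonded oxygens, O5 being one of them.

The two barriers are taken from the minimum at the reactant end of the path; one level serves throughout, B3LYP-D3(BJ)/def2-SVP in the gas phase, for geometries and harmonic frequencies too; in this class one molecule passes through the saddle point. The energy that vibrations keep at absolute zero, the zero-point energy, differs between starting point and saddle point: that difference is added to the electronic barrier. A correction of -2.1 kcal/mol leads from this step's barrier of 77.1 kcal/mol in electronic energy to 75.0 kcal/mol with zero-point energy. Counted over 101 of the class's steps, the correction has a median of -3.2 kcal/mol; the middle four fifths reach from -4.4 kcal/mol to -2.2 kcal/mol; the step told here lies over that range. For a further step of the class: its electronic barrier less 3.2 kcal/mol, margin 1.2 kcal/mol: enough in at least four of five counted steps. On this step the rule predicts 73.9 kcal/mol, the calculation finds 75.0 kcal/mol, 1.1 kcal/mol away, inside the margin; the margin is the greater distance from the median to an end of the range, so a step past the end nearer the median may still fall inside it.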